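A forecast made from the structures alone starts with this much in view: the two reactants, the product, the bonds that change, the level of theory and the medium, and no number of the calculation. The step as drawn is `CC(=O)[N-:6][N+:9](C)=[CH2:1].CO[C:8](C)=[CH2:2]>>CO[C@:8]1(C)[CH2:1][N:9](C)[N:6](C(C)=O)[CH2:2]1`. As drawn, from left to right, this step is a 1,3-dipolar cycloaddition of an azomethine imine to an alkene. Partner A is `[CH2:1]=[N+:9](C)[N-:6]C(C)=O`, which bears C1, N6 and N9, and partner B is `[CH2:2]=[C:8](C)OC`, which bears C2 and C8.

In partner A, the methylene end C1 is doubly bonded to N9, which bears a methyl group and a formal positive charge. N9 is joined to N6, which bears an acetyl group and a formal negative charge. In partner B, C8 bears a methoxy group and a methyl group and is doubly bonded to the methylene end C2. The product `CO[C@:8]1(C)[CH2:1][N:9](C)[N:6](C(C)=O)[CH2:2]1` holds a five-membered ring. C1-C8 forms, N6-C2 forms, C1-N9 drops to a single bond and C8-C2 drops to a single bond. The transition state in question has the exo shape. Endo and exo go by the alkene's methyl group here, and not by its ether group.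

The forecaster reasoned that the electronic matching would be poor. It expected C2 to be the nucleophilic end of partner B and C8 the cationic end stabilized by oxygen. It pictured C1 as the electrophilic end of partner A and N6 as its nucleophilic end. The forecaster concluded that N6 and C2 would meet as two nucleophilic ends, and that C1 would meet a carbon already stabilized by oxygen. Neither new bond would then enjoy a good pairing of donor and acceptor. The forecaster argued that C8 would become a fully substituted centre bearing methoxy and methyl, and that this should hinder the approach of C1. The forecaster inferred a barrier raised by the poor pairing and by the hindered approach. The forecaster thought that the bond at C8 should lag, and that C1-C8 would be the longer forming bond. It expected N6-C2 at the methylene end to be somewhat shorter. Since neither bond seemed strongly driven by polarity, the transition state should sit roughly midway between reactants and product.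

The path runs in one stage, and the saddle point carries a single imaginary frequency of 376i cm-1. Of the stretching of the two forming bonds in the imaginary mode, C1-C8 makes up 72%. Next comes the distance across each new bond. The optimised structure has C1-C8 at 2.15 Å at the transition state. The forecast of 2.32 Å for C1-C8 came out 0.17 Å too long. Across the nitrogen end, the same structure has N6-C2 at 2.24 Å. The forecast of 2.22 Å for N6-C2 came out 0.02 Å too short, which counts as a hit. The product has C1-C8 at 1.54 Å at the product end of the path and N6-C2 at 1.46 Å.

By bond order is meant the Wiberg bond order in the IAO basis, by charge the IAO charge, at B3LYP-D3(BJ)/def2-SVP. In these terms the saddle point has a bond order of 0.38 for C1-C8 at the transition state and a bond order of 0.31 for N6-C2. The two bonds drawn double have a bond order of 1.37 for C1-N9 and a bond order of 1.47 for C8-C2. C1-C8 has made 39% of its change in bond order, and N6-C2 has made 32% of its change in bond order. The forecast that C1-C8 would lag and be the longer forming bond does not hold: it is ahead in bond order and is the shorter of the two. On average the two forming bonds stand at 35% of their change in bond order, with a synchronicity of 0.89 at the transition state. The blind forecast that the transition state would be central does not hold: the transition state is early.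

The atoms that meet also carry charges worth following along the path. The nitrogen end of the new ring goes from a charge of -0.40 e on N6 at the reactant end of the path to a charge of -0.30 e on N6 at the transition state. The methylene end of partner B goes from a charge of -0.43 e on C2 at the reactant end of the path to a charge of -0.29 e on C2 at the transition state. Between the two molecules, the saddle point shows a net charge of 0.00 e on partner A at the transition state and a net charge of 0.00 e on partner B at the transition state.

The frontier orbitals of the separate molecules come next. The calculation places the HOMO of partner A at -6.0 eV at B3LYP-D3(BJ)/def2-SVP and the LUMO of partner A at -1.7 eV at B3LYP-D3(BJ)/def2-SVP. For the other molecule it places the HOMO of partner B at -6.1 eV at B3LYP-D3(BJ)/def2-SVP and the LUMO of partner B at 1.0 eV at B3LYP-D3(BJ)/def2-SVP. Across the two molecules, the gap from the HOMO of partner B to the LUMO of partner A at B3LYP-D3(BJ)/def2-SVP, 4.4 eV, is smaller than the gap from the HOMO of partner A to the LUMO of partner B at B3LYP-D3(BJ)/def2-SVP, 7.0 eV.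

That leaves the energy of the step. What follows is electronic energy at ωB97M-V/def2-TZVP on geometries from B3LYP-D3(BJ)/def2-SVP in the gas phase wherever nothing else is named, with each barrier counted from the separated molecules. For the step as a whole, the calculation arrives at a reaction energy in electronic energy between the separate, relaxed molecules of the two sides at ωB97M-V/def2-TZVP//B3LYP-D3(BJ)/def2-SVP in the gas phase that comes to -42.8 kcal/mol. The climb to the saddle point can be split into what each molecule pays and what the pair receives back. The 16.7 kcal/mol of electronic energy to distort partner A, the 14.0 kcal/mol of electronic energy to distort partner B and the electronic interaction energy of -15.6 kcal/mol between them add up to the barrier of 15.1 kcal/mol in electronic energy above the separated molecules at B3LYP-D3(BJ)/def2-SVP in the gas phase. The final figure for the climb is a barrier in electronic energy above the separated molecules at ωB97M-V/def2-TZVP//B3LYP-D3(BJ)/def2-SVP in the gas phase that comes to 21.3 kcal/mol. The blind forecast of 22.0 kcal/mol for the barrier in electronic energy above the separated molecules at ωB97M-V/def2-TZVP//B3LYP-D3(BJ)/def2-SVP in the gas phase came out 0.7 kcal/mol too high, which counts as a hit.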